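Which groups sit on the reacting atoms of `C[n:7]1[n:9][n:3][c:6](-c2ccccc2-c2ccccc2)[n:1]1`? N7 carries a methyl group. C6 carries a phenyl ring, and that ring bears a second phenyl ring on the carbon next to its link to C6. N1, N3 and N9 carry no substituent.

The reaction as drawn is `C[n:7]1[n:9][n:3][c:6](-c2ccccc2-c2ccccc2)[n:1]1>>C[N-:7][N+:1]#[C:6]c1ccccc1-c1ccccc1.[N:9]#[N:3]`. The step drawn here, read from left to right, is a loss of dinitrogen from a 2,5-disubstituted tetrazole to a nitrile imine.

How are the reacting atoms joined in the reactant? The five-membered ring runs from N7 to N9, on to N3, on to C6, on to N1 and back to N7, so it holds four nitrogens and one carbon. The two substituted atoms are not neighbours. N1 stands between them on one side of the ring, and the pair N9 and N3 stands between them on the other. The reactant carries no formal charge.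

Which bonds break? Two do: C6-N3 and N7-N9. These are the two ring bonds that tie the pair N9 and N3 to the other three ring atoms. With both gone, the ring is open. N1 keeps both of its neighbours, C6 and N7.

What is new on each side? The pair leaves as `[N:9]#[N:3]`, where N9-N3 is drawn as a triple bond and neither atom has any other neighbour. The other product, `C[N-:7][N+:1]#[C:6]c1ccccc1-c1ccccc1`, is an open chain of C6, N1 and N7. Its C6-N1 is drawn as a triple bond, N1 bears a formal positive charge, and N7 bears a formal negative charge beside its methyl group.

Both barriers are electronic energies in the gas phase, counted from the reactant at its lowest located minimum, on geometries from B3LYP-D3(BJ)/def2-SVP.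

At M06-2X/def2-TZVP this step's barrier is 48.9 kcal/mol, at ωB97M-V/def2-TZVP 49.9 kcal/mol: a move by +1.0 kcal/mol.

That move has a median of +1.2 kcal/mol in its class (125 steps computed alike) and runs from +0.7 kcal/mol to +1.9 kcal/mol in eight of ten: this step lies inside that span.

What to allow for on a next step of this class computed alike: 0.7 kcal/mol around the barrier at M06-2X/def2-TZVP with the class's median added, as in eight of ten or more of these steps.

On this step itself 48.9 kcal/mol with the median added gives 50.1 kcal/mol, 0.2 kcal/mol from the 49.9 kcal/mol at ωB97M-V/def2-TZVP: within that allowance.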